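What can be read off the drawings before any number is asked for? The two reactions are `C[C:9]([CH:8]=[CH2:5])=[CH2:7].Fc1cccc(C[CH:3]=[O:2])c1>>C[C:9]1=[CH:8][CH2:5][C@H:3](Cc2cccc(F)c2)[O:2][CH2:7]1` and `O=C[C:9]([CH:8]=[CH2:5])=[CH2:7].Fc1cccc(C[CH:3]=[O:2])c1>>O=C[C:9]1=[CH:8][CH2:5][C@@H:3](Cc2cccc(F)c2)[O:2][CH2:7]1`. In the aldehyde `[O:2]=[CH:3]Cc1cccc(F)c1`, shared by both members, the carbonyl carbon C3 carries a hydrogen and a fluorobenzyl group, and O2 carries nothing else. The diene chain runs C5, C8, C9, C7, with a methylene end at C5 and another at C7. Two new bonds must form, C5-C3 and C7-O2, and a ring of six atoms closes in the drawn product. C3-O2 drops to a single bond. C8-C9 rises to a double bond, while C5-C8 and C9-C7 drop to single bonds. The one change is the group on C9: a methyl group in one diene, a formyl group in the other. C9 forms neither new bond, but it is bonded directly to C7, which does.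

What should that one group do? From the structures one would expect an aldehyde carbonyl to react best with a diene that can donate density into C3. The forecaster reasoned that a methyl group on C9 would be a mild donor and would help this donation. The forecaster argued that a formyl group would pull density away from C5 and C7. Such a diene would be a poor match for the carbonyl. The formyl diene would lose some conjugation on ring closure. The forecaster concluded that the methyl member would have the lower barrier and it guessed a size for the gap.

Energies are given in electronic energy at ωB97M-V/def2-TZVP//B3LYP-D3(BJ)/def2-SVP in the gas phase and a barrier is counted from the separated molecules, unless something else is named. The blind forecast that the methyl member would have the lower barrier does not hold: the barrier in electronic energy above the separated molecules at ωB97M-V/def2-TZVP//B3LYP-D3(BJ)/def2-SVP in the gas phase for the formyl member, 19.2 kcal/mol, is lower than that for the methyl member, 24.6 kcal/mol. Concerning the size of the separation, the blind forecast of 4.0 kcal/mol for the gap by which the methyl member would lie below the other, both barriers taken in electronic energy above the separated molecules at ωB97M-V/def2-TZVP//B3LYP-D3(BJ)/def2-SVP in the gas phase, came out 9.4 kcal/mol too large.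

How wide, then, is the separation between the two members? The barrier in electronic energy above the separated molecules at ωB97M-V/def2-TZVP//B3LYP-D3(BJ)/def2-SVP in the gas phase of the formyl member lies 5.4 kcal/mol below that of the methyl member.

Can the transition states tell the two members apart? Two terms must be fixed before that can be asked: by bond order is meant the Wiberg bond order in the IAO basis, by charge the IAO charge, at B3LYP-D3(BJ)/def2-SVP. C7 is the reacting atom bonded to C9. What charge does it carry? The charge on C7 at the transition state of the methyl member, -0.14 e, is more negative than that at the transition state of the formyl member, -0.11 e. And the other reacting atoms, and the progress of the two forming bonds? The two members are about the same in the mean share of their change in bond order that the two forming bonds have made, the charge on C5, the charge on C3 and the charge on O2, all at the transition state.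

How evenly do C5-C3 and C7-O2 change in each member? The synchronicity at the transition state of the formyl member, 0.93, is larger than that at the transition state of the methyl member, 0.83. Where on the path do these saddle points stand? The transition state is central in both members.

Where does the step end? The reaction energy in electronic energy between the separate, relaxed molecules of the two sides at ωB97M-V/def2-TZVP//B3LYP-D3(BJ)/def2-SVP in the gas phase for the methyl member, -29.1 kcal/mol, is higher than that for the formyl member, -32.4 kcal/mol.

One question remains, on the method used for the geometries. The barrier in electronic energy above the separated molecules at B3LYP-D3(BJ)/def2-SVP in the gas phase for the methyl member, 16.7 kcal/mol, is higher than that for the formyl member, 12.2 kcal/mol.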